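`ClC=[C:4]=[O:1].CC(C)[CH:6]=[C:3]=O`

The forecaster thought that C6 would be the electron-rich end of its cumulene and that the chlorine would make C4 electrophilic. The step drawn here, read from left to right, is a [2+2] cycloaddition of two ketenes to a 4-alkylidene beta-lactone (the diketene type). Partner A is `[O:1]=[C:4]=CCl`, which bears O1 and C4, and partner B is `CC(C)[CH:6]=[C:3]=O`, which bears C3 and C6. In partner B, C6 carries the isopropyl group and a hydrogen and is doubly bonded to C3, the carbon that also bears a carbonyl oxygen. In partner A, C4 is doubly bonded to O1 on one side and on the other to the carbon that bears the chlorine. The bonds that form are C6-C4 and C3-O1, while C6-C3 and C4-O1 each drop to a single bond. The product holds a four-membered ring, and the chlorine stands on an exocyclic double bond. For what follows, by bond order is meant the Wiberg bond order in the IAO basis, by charge the IAO charge, at B3LYP-D3(BJ)/def2-SVP.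

The forecaster expected C6-C4 to be fairly advanced at the transition state. It reasoned that C3-O1 would still be long and only beginning to close, since closure through oxygen would come once charge had built up. The forecaster pictured C3-O1 as the longer of the two forming bonds. The forecaster concluded that the transition state would be central, given the progress on C6-C4. For the barrier, the forecaster argued that the complex of the two partners would be weakly bound and that the saddle point would have to pay for lost conjugation and geometric distortion. It thought that the isopropyl group would add a slight penalty while also making C6 more nucleophilic. It reasoned that the chlorine would help by polarising partner A toward C4. The forecaster judged that these two effects would fix its figure for the barrier.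

The calculation locates a saddle point with a single imaginary frequency of 231i cm-1. The optimised structure has C6-C4 at 1.65 Å at the transition state. The forecast of 2.10 Å for C6-C4 came out 0.45 Å too long. For the contact through oxygen, the geometry shows C3-O1 at 2.44 Å. The forecast of 2.45 Å for C3-O1 came out 0.01 Å too long, which counts as a hit. Next along the path come C6-C4 at 1.51 Å at the product end of the path and C3-O1 at 1.39 Å. Turning to the motion across the saddle point, of the stretching of the two forming bonds in the imaginary mode, C3-O1 makes up 84%.

The electronic structure of the saddle point adds a further view of the two new bonds, with a C6-C4 bond order of 0.72 at the transition state and a C3-O1 bond order of 0.14. The two remaining ring bonds carry a C6-C3 bond order of 1.18 and a C4-O1 bond order of 1.47. Expressed as progress, C6-C4 stands at 72% of its change in bond order, and C3-O1 stands at 14% of its change in bond order. The two forming bonds have made 43% of their change in bond order on average, with a synchronicity of 0.32 at the transition state. The blind forecast that the transition state would be central holds: the saddle point is central. As for the course of the path, along the path the bonds change in one stage, and along the path C6-C4 changes before C3-O1.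

Taking each molecule as a whole, partner B has given up 0.49 e of charge at the transition state, and partner A has taken up 0.49 e of charge at the transition state. On the frontier orbitals, the gap from the HOMO of partner A to the LUMO of partner B at B3LYP-D3(BJ)/def2-SVP, 5.6 eV, is larger than the gap from the HOMO of partner B to the LUMO of partner A at B3LYP-D3(BJ)/def2-SVP, 4.1 eV.

That leaves the energies, and the level is ωB97M-V/def2-TZVP//B3LYP-D3(BJ)/def2-SVP in the gas phase and the energies are given in electronic energy, unless something else is named; a barrier is counted from the complex of the two partners. Across the whole step the calculation gives a reaction energy of -33.6 kcal/mol in electronic energy between the minima at the two ends of the path at ωB97M-V/def2-TZVP//B3LYP-D3(BJ)/def2-SVP in the gas phase. The climb to the saddle point is a barrier in electronic energy above the complex of the two partners at ωB97M-V/def2-TZVP//B3LYP-D3(BJ)/def2-SVP in the gas phase that comes to 14.3 kcal/mol. The blind forecast of 25.0 kcal/mol for the barrier in electronic energy above the complex of the two partners at ωB97M-V/def2-TZVP//B3LYP-D3(BJ)/def2-SVP in the gas phase came out 10.7 kcal/mol too high.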